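Start with what sits where in `C[S@:8](=[O:4])[CH2:9][CH2:7]C(F)(F)C(F)(F)F>>C[S:8][OH:4].FC(F)(F)C(F)(F)[CH:7]=[CH2:9]`. As drawn, S8 carries three groups: a methyl group, the doubly bonded oxygen O4 and the methylene carbon C9. C9 is a plain methylene with two hydrogens, joined to S8 on one side and to C7 on the other. C7 is a methylene too, holding H7 and a second hydrogen, and its remaining bond goes to a pentafluoroethyl group. The carbon of that group sitting directly on C7 bears two fluorines, and the trifluoromethyl end bonded to it bears the other three. So no fluorine sits on a reacting atom, and the fluorines nearest to one are those next to C7. The reactant is drawn with a defined configuration at S8, and no formal charges appear on either side.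

As drawn, from left to right, this step is a sulfoxide syn elimination.

Bookkeeping for later. One molecule goes in and two come out, with no second reagent anywhere. H7 moves from C7 to O4: H7-O4 forms and H7-C7 breaks. C9-S8 breaks as well, which parts the four-carbon chain from the sulfur. Worth keeping straight: H7 comes from C7, the carbon two bonds away from S8, and the carbon attached to S8 keeps both of its hydrogens. O4 and C9 start on the same sulfur, so the atom taking up H7 and the atom departing from S8 are neighbours of one centre.

On the carbon side, C7-C9 rises to a double bond, and the two methylene carbons end up as the alkene carbons of `[CH2:9]=[CH:7]C(F)(F)C(F)(F)F`. There C7 holds one hydrogen and the pentafluoroethyl group, and C9 is the terminal methylene. On the sulfur side, `C[S:8][OH:4]` has S8 still bearing its methyl group, now singly bonded to O4, and O4 bearing the former H7. The methyl group and the pentafluoroethyl group come through as drawn, with none of their own bonds changing. Every atom of the reactant is found in one of the two products.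

A bond's progress is the share made of its change in Wiberg bond order from end to end of the path; the energies, electronic, in the gas phase, at B3LYP-D3(BJ)/def2-SVP, count from the minimum at the reactant end of the path.

This step's barrier is 21.6 kcal/mol and its reaction energy +7.8 kcal/mol.

The saddle point has H7-O4 at 1.21 Å (bond order 0.47), H7-C7 at 1.41 Å (bond order 0.40) and C9-S8 at 2.30 Å (bond order 0.49).

On the mean the three forming and breaking bonds have come 51% of their way at the saddle point; the 65 steps of its class computed alike show a median of 50%, eight of ten between 49% and 52%: this step lies at the upper edge of that span, within a point of its end.

Of these steps the half with a reaction energy of +1.2 kcal/mol or under has its saddle points at a median of 50%, the other half at 51%: within a point of each other: in this class the two halves do not part; this step is of the half with the higher reaction energies.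

Three classes computed alike, in the order of their median reaction energies, each with that median and with the median of how far the bonds have come at its saddle points: a gas-phase insertion of a singlet carbene into the O-H bond of a single alcohol molecule, 84 steps: -62.1 kcal/mol, 50%; a gas-phase addition of the O-H bond of a single water or alcohol molecule across a carbonyl oxide, 45 steps: -31.3 kcal/mol, 27%; this step's class, 65 steps: +1.2 kcal/mol, 50%.

A next step of this step's class has 2 points to allow for around the class's median: eight of ten or more of its steps keep within that. The def2-SVP basis is too small for the bonds of oxidised sulfur. With the geometries unchanged, a better level, ωB97M-V/def2-TZVP, gives this step a barrier of 32.2 kcal/mol and a reaction energy of +17.1 kcal/mol. At ωB97M-V/def2-TZVP the median reaction energy for this step's class would be about +10 kcal/mol in place of +1.2 kcal/mol.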